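The forecaster reasoned that `c1cccc(O)c1/[CH:8]=[CH:5]/C(=O)c1ccncc1.[CH:4]1=[CH:1]C[CH:9]=[CH:3]1.c1cccc(c1)Nc1c(c(=O)c1Nc1ccccc1)=O>>O=C(c1ccncc1)[C@H:5]1[C@H:9]2[CH:3]=[CH:4][C@H:1](C2)[C@@H:8]1c1ccccc1O.c1cccc(Nc2c(Nc3ccccc3)c(c2=O)=O)c1` would pair the cyclopentadiene as the diene with the carbon-carbon double bond of the substrate as the dienophile. The forecaster was given the structures, the bonds that change, the method and what was asked, but no number.

This is a Diels-Alder reaction of an unsaturated carbonyl compound with a squaramide beside it.

Across the arrow, C8-C1 and C5-C9 form. C5-C8, C1-C4 and C3-C9 drop to single bonds, and C4-C3 becomes a double bond. C5 and C8 are the alkene carbons of the substrate, and C1, C4, C3 and C9 are the diene carbons of the cyclopentadiene. The diphenylsquaramide stands on both sides of the arrow as the same structure.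

Which forming bond should be the shorter at the saddle point? The forecaster reasoned that the carbonyl group and the pyridine ring would polarise the alkene. That should leave C8 as the electrophilic end, and the largest coefficient of the acceptor orbital should sit there too. The forecaster pictured C5 with developing enolate character, and it expected C5-C9 to be the longer of the pair. The aryl group on C8 should temper this difference and should leave it the same way round. The forecaster expected the diphenylsquaramide to bind the substrate and to widen the difference further.

How high should the barrier be? The forecaster reasoned that partners lying together beforehand would make the barrier look higher. The aryl group should lose its conjugation with the alkene at the transition state, and the more hindered alkene should raise the barrier further. The forecaster expected activation by the diphenylsquaramide to give some of that back.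

How high is the step in the calculation? The source of the energies and geometries is OrbMol v2, which is a neural network potential. The potential was trained to match ωB97M-V with def2-TZVPD. Energies and geometries both include a correction from a small network trained on like steps at the potential's target DFT level. Barriers count from the minimum on the reactant side, in gas-phase electronic energy; at the start of the path the molecules form one complex. For this step the computation returns an activation barrier of 19.4 kcal/mol. The blind forecast of 17.0 kcal/mol for the barrier ended up 2.4 kcal/mol too low. The step also carries a reaction energy that comes to -18.0 kcal/mol from the first minimum to the last, the products staying together as one complex. Only one starting arrangement and conformer of the partners was followed.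

What do the bonds look like at the saddle point? GFN2-xTB yielded the bond orders, of Wiberg's kind. The two forming bonds stand at C8-C1 with a bond order of 0.39 at the saddle point and C5-C9 with a bond order of 0.23. The alkene unit shows C5-C8 with a bond order of 1.37. The diene unit shows C1-C4 with a bond order of 1.42, C4-C3 with a bond order of 1.40 and C3-C9 with a bond order of 1.49.

And the lengths of the two forming bonds? The product has C8-C1 at 1.57 Å at the path's product end and C5-C9 measuring 1.57 Å at the product end of the path. The optimised transition state has C8-C1 of length 2.08 Å. The guess of 2.10 Å for C8-C1 proved 0.02 Å too long. For the other forming bond, the calculation finds C5-C9 of length 2.32 Å in the transition structure. The forecast of 2.55 Å for C5-C9 came out 0.23 Å too long. Not drawn is a hydrogen bond at all three points, from a hydrogen on nitrogen of the diphenylsquaramide to a carbonyl oxygen (two bonds from C5). Not drawn is a hydrogen bond at all three points, from a hydroxyl hydrogen to a carbonyl oxygen of the diphenylsquaramide. The carbonyl group on the alkene lies under the diene (endo), and the other approach is not told here.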